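`[N-:8]=[N+:2]=[O:6].CC(=O)OCC[C:5]#[CH:4]`

Which bonds change when nitrous oxide adds to an alkyne carrying an acetate ester, and what is the barrier of that step? The ring of atoms in which the bonds change holds five reacting atoms at the saddle point, O6, N2, N8, C4 and C5, taken from the reaction `[N-:8]=[N+:2]=[O:6].CC(=O)OCC[C:5]#[CH:4]>>CC(=O)OCC[c:5]1[o:6][n:2][n:8][cH:4]1`. The step drawn here, read from left to right, is a 1,3-dipolar cycloaddition of nitrous oxide to an alkyne. Nitrous oxide, `[N-:8]=[N+:2]=[O:6]`, is a chain of three atoms: N2 stands in the centre with a positive formal charge, double-bonded on one side to O6 and on the other to N8, which has a negative formal charge. The alkyne, `CC(=O)OCC[C:5]#[CH:4]`, has a triple bond between C5 and C4. C4 bears a hydrogen atom, and C5 bears a two-carbon chain whose other end holds the oxygen of the acetate ester. O6-C5 forms and N8-C4 forms. O6-N2 drops to a single bond, and C5-C4 drops to a double bond. In the product, `CC(=O)OCC[c:5]1[o:6][n:2][n:8][cH:4]1`, the two new bonds close a ring of one oxygen, two nitrogens and two carbons that carries no formal charge; C5 bears the chain with the ester, and C4 bears its hydrogen. B3LYP-D3(BJ)/def2-SVP for energies, geometries and harmonic frequencies alike, ideal gases at 298.15 K and 1 atm each; in this class two molecules meet at the saddle point, and barriers count from the separated molecules. From electronic to Gibbs free energy a barrier adds three changes: zero-point energy, thermal enthalpy, and entropy times minus the temperature. This step's correction, +11.1 kcal/mol, is the barrier in free energy, 33.6 kcal/mol, less the electronic barrier, 22.5 kcal/mol. +11.1 kcal/mol is the entropy term by itself: where two molecules moved and turned freely, one unit does so at the saddle point, and the rest has become vibration. Four in five corrections among 119 counted steps of this class fall between +10.5 kcal/mol and +12.3 kcal/mol; the median is +11.0 kcal/mol; the step told here lies inside that range. To estimate a further step of this class, add 11.0 kcal/mol to its electronic barrier and expect to be within 1.3 kcal/mol, as for at least four in five counted steps. Here: 33.5 kcal/mol by the sum, 33.6 kcal/mol by the calculation: 0.1 kcal/mol apart, inside the margin.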